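`Fc1cccc([C@:9]23O[C@H:6]([CH:3]=[CH:8]2)[C:1](C(F)(F)F)=[C:5]3C(F)(F)F)c1>>Fc1cccc(-[c:9]2o[cH:6][c:1](C(F)(F)F)[c:5]2C(F)(F)F)c1.[CH:8]#[CH:3]`

`CC[C@:9]12O[C@H:6]([CH:3]=[CH:8]1)[C:1](C(F)(F)F)=[C:5]2C(F)(F)F>>CC[c:9]1o[cH:6][c:1](C(F)(F)F)[c:5]1C(F)(F)F.[CH:8]#[CH:3]`

The two reactions drawn here belong to one class: read from left to right, each is a retro-Diels-Alder loss of an alkyne from a 7-oxanorbornadiene to a furan.

The bicyclic core is the same in the 3-fluorophenyl member and the ethyl member. Two bridgehead carbons, C9 and C6, are joined by three bridges: an oxygen atom, the alkene C8-C3, and the alkene C5-C1. C5 and C1 each carry a trifluoromethyl group, while C8, C3 and C6 each carry hydrogen.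

The bond changes as drawn are also shared. C9-C8 breaks and C6-C3 breaks, and no new bond joins atoms that were apart. The unit C3-C8 leaves as ethyne, in which C3-C8 is drawn as a triple bond. The ring made up of C9, C5, C1, C6 and the oxygen becomes a furan: C9-C5 rises to a double bond, C1-C6 rises to a double bond, and C5-C1 drops to a single bond.

The one change lies in the group on C9. In the 3-fluorophenyl member, C9 carries a benzene ring with a fluorine meta to the point of attachment; in the ethyl member, it carries a two-carbon chain. In each case the group sits directly on a reacting atom, one whose bond to C8 breaks.

Each reaction gives ethyne and a furan. In the furan, the varied group stands on C9, next to the oxygen, and the trifluoromethyl groups stand on C5 and C1.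

Every barrier below is computed at B3LYP-D3(BJ)/def2-SVP in the gas phase; both kinds of energy rest on the geometries computed at B3LYP-D3(BJ)/def2-SVP, and the harmonic frequencies are computed there too; at 1.0 kcal/mol or less a gap counts as too close to call; both members' barriers are counted from the reactant at its lowest located minimum; 298.15 K and 1 atm, ideal gas, are the conditions of the free energies.

In electronic energy one finds a barrier of 34.0 kcal/mol for the 3-fluorophenyl member and of 35.2 kcal/mol for the ethyl member; the gap is 1.2 kcal/mol, and the lower barrier is the 3-fluorophenyl member's.

In free energy the barrier is 31.3 kcal/mol for the 3-fluorophenyl member and 31.1 kcal/mol for the ethyl member: 0.2 kcal/mol apart, and so too close to call.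

The 3-fluorophenyl member's barrier moves by -2.7 kcal/mol from electronic energy to free energy, the ethyl member's by -4.1 kcal/mol; the gap, the ethyl member's barrier less the 3-fluorophenyl member's, goes from +1.2 kcal/mol to -0.2 kcal/mol: a move of 1.4 kcal/mol.

Taking the counted pairs of the class together, 202 pairs of 157 reactions, the median size of a barrier's move is 3.7 kcal/mol, that of a gap's move 0.2 kcal/mol; 0.5 kcal/mol or less is the move of eight gaps in ten; the order that is called in electronic energy, in 95 pairs, stands in free energy in 82, is turned round in none and is too close to call in 13; the count takes in this pair too.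

As for a further pair of this class, what the gap is in electronic energy serves as the estimate in free energy, and eight of ten stay within 0.5 kcal/mol of that; the barriers themselves move at least twice as far: 3.7 kcal/mol in the median against 0.2 kcal/mol; what is counted is what the change of the kind of energy does to a pair's gap, not the error of the harmonic treatment.

This pair's own move of the gap, 1.4 kcal/mol, lies beyond the 0.5 kcal/mol that covers eight cases of ten; and the order that is called in electronic energy cannot be called in free energy.

How often such an estimate holds was counted on some computed cases of the class; for further cases it may hold less often.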